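Four reactants, one four-membered ring, one group that changes: what else moves from member to member along with the height of the barrier?

What do the four have in common? Every reactant is a four-membered ring with one oxygen in it. The dimethylcarbamoyl member shows the change that all of them undergo: `CN(C)C(=O)[C@H:1]1[CH2:8][O:2][C:7]1=O>>CN(C)C(=O)[CH:1]=[CH2:8].O=[C:7]=[O:2]`. Going round the ring one meets C1, C8, O2 and C7, and C7 also carries a carbonyl oxygen. Two ring bonds break, C1-C7 and C8-O2. C1-C8 rises to a double bond, which gives the alkene, and O2-C7 rises to a double bond, which gives carbon dioxide. One product leaves with C7, O2 and the carbonyl oxygen. The other keeps C1, C8 and whatever C1 carries.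

What differs, and where does it sit? The four reactants are `CN(C)C(=O)[C@H:1]1[CH2:8][O:2][C:7]1=O` with the dimethylcarbamoyl group, `O=[C:7]1[O:2][CH2:8][C@@H:1]1Cl` with the chloro group, `O=[C:7]1[O:2][CH2:8][C@@H:1]1c1ncco1` with the oxazol-2-yl group and `O=[C:7]1[O:2][CH2:8][C@H:1]1C(F)(F)F` with the trifluoromethyl group. In each, the group stands directly on C1, and C8 is a plain methylene. C1 belongs to C1-C7, which breaks, and also to C1-C8, which rises to a double bond. Every alkene among the products carries the group on C1, with C8 as its methylene end.

How do the groups sort as drawn? By the atom that joins each group to C1, the members fall into two sets. The chloro member is joined through chlorine, and the other three are joined through carbon. Within those three, that carbon has different neighbours. In the dimethylcarbamoyl group it bears a carbonyl oxygen and a nitrogen with two methyl groups, so C1 stands between two carbonyl carbons, C7 and the one of the group. In the trifluoromethyl group it bears three fluorines. The oxazol-2-yl group is a five-membered ring. Its point of attachment is a ring carbon between the ring nitrogen and the ring oxygen.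

How high is the climb from each reactant to its transition state? Unless something else is named, an energy here is an electronic energy at ωB97M-V/def2-TZVP on geometries from B3LYP-D3(BJ)/def2-SVP in the gas phase, and a barrier is counted from the reactant at its lowest located minimum. In the calculation, in rising order of the barrier in electronic energy above the reactant at its lowest located minimum at ωB97M-V/def2-TZVP//B3LYP-D3(BJ)/def2-SVP in the gas phase: the oxazol-2-yl member, 40.8 kcal/mol, and the dimethylcarbamoyl member, 41.1 kcal/mol, about the same; the trifluoromethyl member, 43.2 kcal/mol; the chloro member, 44.9 kcal/mol. The computed barriers span a range of 4.1 kcal/mol between the lowest and the highest value of the barrier in electronic energy above the reactant at its lowest located minimum at ωB97M-V/def2-TZVP//B3LYP-D3(BJ)/def2-SVP in the gas phase in the series.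

What do the two breaking bonds look like at the top of that climb? Bond orders are Wiberg bond orders in the IAO basis, at B3LYP-D3(BJ)/def2-SVP. By the calculation, the transition state is central in all four members. There are two bonds to watch in each of the four structures, C1-C7 and C8-O2, and two ways to watch them, by distance and by bond order.

Distances come first. The optimised structures have 1.89 Å for C1-C7 and 2.03 Å for C8-O2 at the transition state of the dimethylcarbamoyl member, and 1.88 Å for C1-C7 and 2.03 Å for C8-O2 at the transition state of the chloro member. The remaining pair of structures has 1.92 Å for C1-C7 and 1.98 Å for C8-O2 at the transition state of the oxazol-2-yl member, and 1.92 Å for C1-C7 and 2.00 Å for C8-O2 at the transition state of the trifluoromethyl member.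

How far has each bond come by bond order? C1-C7 stands at 51% of its change in bond order at the transition state of the dimethylcarbamoyl member, and C8-O2 stands at 68% of its change in bond order. Put as a comparison within that structure, C8-O2 is further along than C1-C7 at the transition state of the dimethylcarbamoyl member. C1-C7 stands at 49% of its change in bond order at the transition state of the chloro member, and C8-O2 stands at 68% of its change in bond order. The same comparison gives C8-O2 is further along than C1-C7 at the transition state of the chloro member. Turning to the oxazol-2-yl member, C1-C7 stands at 53% of its change in bond order at the transition state of the oxazol-2-yl member, and C8-O2 stands at 64% of its change in bond order. The trifluoromethyl member has its own pair: C1-C7 stands at 53% of its change in bond order at the transition state of the trifluoromethyl member, and C8-O2 stands at 66% of its change in bond order.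

One quantity remains, the energy of the whole change from ring to products. Carbon dioxide is a product shared by all four, and only the alkene carries the group on C1. As for the whole change, in rising order of the reaction energy in electronic energy between the separate, relaxed molecules of the two sides at ωB97M-V/def2-TZVP//B3LYP-D3(BJ)/def2-SVP in the gas phase: the chloro member, -14.2 kcal/mol, and the oxazol-2-yl member, -14.0 kcal/mol, about the same; the trifluoromethyl member, -12.0 kcal/mol; the dimethylcarbamoyl member, -8.4 kcal/mol.

Does the reaction energy go along with the barrier here?

Among the four members, in three of the four pairs that differ in both, the lower barrier in electronic energy above the reactant at its lowest located minimum at ωB97M-V/def2-TZVP//B3LYP-D3(BJ)/def2-SVP in the gas phase goes with the higher reaction energy between the separate, relaxed molecules of the two sides, in the other one with the lower; in one further pair the barrier differs though the reaction energy does not.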